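Take the reaction as drawn and read off what sits on and next to the reacting atoms: `Br[C:8]#[N+:9][O-:1].O=C1CC[CH:2]=[C:5]1Br>>O=C1CC[C@@H:2]2[C:8](Br)=[N:9][O:1][C@:5]12Br`. The step drawn here, read from left to right, is a 1,3-dipolar cycloaddition of a nitrile oxide to an alkene.

What does the first molecule carry? Count along it: a bromine on C8, a triple bond from C8 to N9, and then O1 on N9. N9 bears the positive formal charge and O1 the negative one. C8 has no hydrogen; the bromine is its one substituent.

And the second molecule? It is a cyclopentenone, a ring of five carbons with a ketone group. Its one carbon-carbon double bond is C2-C5. C5 stands directly beside the carbonyl carbon and bears a bromine. C2 bears a hydrogen, and two methylene groups link it to the carbonyl carbon. So you can tell the two ends of the double bond apart: C2 has a hydrogen and C5 has none.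

Which bonds change, then? Two bonds form, C8-C2 and O1-C5. The carbon end of the nitrile oxide joins the hydrogen-bearing alkene carbon, and its oxygen end joins the bromine-bearing one. C2-C5 drops to a single bond, and C8-N9 goes from a triple bond to a double bond.

What is new in the product? It has a second five-membered ring, which shares C2 and C5 with the old ring and holds the oxygen and the nitrogen side by side. C5 now bears both its bromine and O1, C2 bears its hydrogen and C8, C8 keeps its bromine, and the formal charges are gone.

On geometries from B3LYP-D3(BJ)/def2-SVP throughout: electronic energies in the gas phase, with barriers from the separated molecules. From B3LYP-D3(BJ)/def2-SVP to ωB97M-V/def2-TZVP this step's barrier goes from 5.7 kcal/mol to 11.6 kcal/mol: by +5.9 kcal/mol. The class's own record, 1,453 steps computed alike: a median move of +4.9 kcal/mol, eight of ten from +3.8 kcal/mol to +5.7 kcal/mol: this step lies over the upper end of that span. Add the class's median to a barrier at B3LYP-D3(BJ)/def2-SVP: in eight of ten or more of these steps the sum lay within 1.1 kcal/mol of the barrier at ωB97M-V/def2-TZVP; on a next step of the class allow for as much. Held against this step: the sum, 10.6 kcal/mol, lies 1.0 kcal/mol from the barrier at ωB97M-V/def2-TZVP, 11.6 kcal/mol: inside the allowance.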